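Which molecules stand on the two sides of this step, and which bonds change between which atoms?

Start with the groups at the reacting atoms of `C[Si](C)(C)O[CH2:5][CH2:7][Se@@:4](C)=[O:2]`. Se4 carries a methyl group and O2, drawn with a double bond, and it is bonded to the methylene carbon C7. C7 is bonded to C5, and C5 carries H5, one further hydrogen and the oxygen of a trimethylsilyl ether. The whole step, as drawn, is `C[Si](C)(C)O[CH2:5][CH2:7][Se@@:4](C)=[O:2]>>C[Se:4][OH:2].C[Si](C)(C)O[CH:5]=[CH2:7]`.

As drawn, from left to right, this step is a selenoxide syn elimination.

The left side holds a single molecule, and the right side holds two. One product, `C[Se:4][OH:2]`, is a small selenium compound: Se4 bears the methyl group and a hydroxyl group made of O2 and the former H5, with a single bond drawn between selenium and oxygen. The other product, `C[Si](C)(C)O[CH:5]=[CH2:7]`, is a silyl enol ether: C5 carries the silyl ether oxygen and one hydrogen, and C7 is a methylene end. New on the product side is H5-O2, as H5 passes from C5 to O2. H5-C5 is gone. C7-Se4 is gone as well, and that bond is the one link between the two product molecules in the reactant. C5-C7 rises to a double bond. Se4 is drawn with a defined configuration on the left, and on the right it has two neighbours.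

The energies are electronic, in the gas phase; each reaction energy is taken between the separate, relaxed molecules of the two sides; both levels are run on one set of geometries, from B3LYP-D3(BJ)/def2-SVP. The reaction energy of this step is -5.9 kcal/mol at B3LYP/def2-SVP, 2.8 kcal/mol at B3LYP-D3(BJ)/def2-SVP; that is a shift of +8.7 kcal/mol; the reaction energy's sign turns between the two levels. For this class (99 counted steps), the shift has a median of +8.2 kcal/mol, eight of ten from +6.4 kcal/mol to +11.7 kcal/mol; among those counted, this step lies inside that span. For a further step of this class, the class's rule gives its reaction energy at B3LYP-D3(BJ)/def2-SVP as the one at B3LYP/def2-SVP plus 8.2 kcal/mol; the margin is 3.5 kcal/mol, as far as that span reaches from the median; the margin is on the shift between the two levels alone, not on how accurate either level is. Applied to this step, the rule turns -5.9 kcal/mol into 2.3 kcal/mol (plus 8.2 kcal/mol); the calculation at B3LYP-D3(BJ)/def2-SVP has 2.8 kcal/mol, 0.5 kcal/mol away, inside the margin.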